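Let us start with the bonds, and with the drawing they come from: `[N-]=[N+:7]=[N-:5].CO[C:3](=O)[C:9](SC)=[CH2:4]>>CO/[C:3]([O-])=[C:9](\SC)[CH2:4][N:5]=[N+:7]=[N-]`. One bond has to be made, N5-C4, and the drawing has no bond coming apart. N5 is an end nitrogen of the azide anion, and C4 is the methylene end of the alkene. C4-C9 drops to a single bond. C9-C3 rises to a double bond, and the C=O at C3 drops to a single bond. C9 carries the sulfur with its methyl group, C3 is the ester carbon, and the negative charge of the anion ends up drawn on the oxygen at C3. As drawn, from left to right, this step is a conjugate addition to an unsaturated carbonyl compound.

Now we ask two things at the board. How high is the saddle point of this step? And when one of us quotes "the barrier", which number is meant, given that one saddle point can carry several? We need a convention before we write anything down. Unless something else is named, an energy here is an electronic energy at ωB97M-V/def2-TZVP on geometries from B3LYP-D3(BJ)/ma-def2-SVP (with p functions on hydrogen) in a conductor-like polarizable continuum model of dimethyl sulfoxide, and a barrier is counted from the complex of the two partners; the geometries were optimised in that medium too. On that footing, the step has a barrier of 10.4 kcal/mol in electronic energy above the complex of the two partners at ωB97M-V/def2-TZVP//B3LYP-D3(BJ)/ma-def2-SVP (with p functions on hydrogen) in a conductor-like polarizable continuum model of dimethyl sulfoxide.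

Let us walk through the kinds of energy one at a time and write each on the board. Zero-point energy comes next, and with it the step has a barrier of 10.5 kcal/mol in electronic energy with zero-point energy above the complex of the two partners at ωB97M-V/def2-TZVP//B3LYP-D3(BJ)/ma-def2-SVP (with p functions on hydrogen) in a conductor-like polarizable continuum model of dimethyl sulfoxide. As a shift, going from electronic energy to electronic energy with zero-point energy at B3LYP-D3(BJ)/ma-def2-SVP (with p functions on hydrogen) in a conductor-like polarizable continuum model of dimethyl sulfoxide moves the barrier, counted from the complex of the two partners, by 0.1 kcal/mol, which counts as about the same. Enthalpy is our next column, and here we write a barrier of 9.7 kcal/mol in enthalpy above the complex of the two partners at ωB97M-V/def2-TZVP//B3LYP-D3(BJ)/ma-def2-SVP (with p functions on hydrogen) in a conductor-like polarizable continuum model of dimethyl sulfoxide. Seen as a shift, going from electronic energy to enthalpy at B3LYP-D3(BJ)/ma-def2-SVP (with p functions on hydrogen) in a conductor-like polarizable continuum model of dimethyl sulfoxide moves the barrier, counted from the complex of the two partners, by 0.7 kcal/mol, which counts as about the same.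

Then comes free energy, where the step has a barrier of 12.3 kcal/mol in free energy (harmonic, 1 atm) above the complex of the two partners at ωB97M-V/def2-TZVP//B3LYP-D3(BJ)/ma-def2-SVP (with p functions on hydrogen) in a conductor-like polarizable continuum model of dimethyl sulfoxide. We note the shift as well: going from electronic energy to free energy (harmonic, 1 atm) at B3LYP-D3(BJ)/ma-def2-SVP (with p functions on hydrogen) in a conductor-like polarizable continuum model of dimethyl sulfoxide raises the barrier, counted from the complex of the two partners, by 1.9 kcal/mol.

Next we look at the soft vibrations. The treatment of low modes after Grimme gives each vibration an entropy between that of a harmonic oscillator and that of a free rotor, the softer the vibration the closer to the rotor, while zero-point energy and enthalpy stay harmonic. With that treatment the step has a barrier of 11.6 kcal/mol in free energy (low modes after Grimme, 1 atm) above the complex of the two partners at ωB97M-V/def2-TZVP//B3LYP-D3(BJ)/ma-def2-SVP (with p functions on hydrogen) in a conductor-like polarizable continuum model of dimethyl sulfoxide. We write this shift down too: going from electronic energy to free energy (low modes after Grimme, 1 atm) at B3LYP-D3(BJ)/ma-def2-SVP (with p functions on hydrogen) in a conductor-like polarizable continuum model of dimethyl sulfoxide raises the barrier, counted from the complex of the two partners, by 1.2 kcal/mol.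

One item remains on our list, the standard state. For the harmonic treatment at the molar standard state we write a barrier of 12.3 kcal/mol in free energy (harmonic, 1 M) above the complex of the two partners at ωB97M-V/def2-TZVP//B3LYP-D3(BJ)/ma-def2-SVP (with p functions on hydrogen) in a conductor-like polarizable continuum model of dimethyl sulfoxide. For the low modes at that standard state we write a barrier of 11.6 kcal/mol in free energy (low modes after Grimme, 1 M) above the complex of the two partners at ωB97M-V/def2-TZVP//B3LYP-D3(BJ)/ma-def2-SVP (with p functions on hydrogen) in a conductor-like polarizable continuum model of dimethyl sulfoxide.

Finally we ask where the step leads. The step ends with a 7.8 kcal/mol reaction energy in electronic energy between the minima at the two ends of the path at ωB97M-V/def2-TZVP//B3LYP-D3(BJ)/ma-def2-SVP (with p functions on hydrogen) in a conductor-like polarizable continuum model of dimethyl sulfoxide. The path also carries an 8.4 kcal/mol reaction energy in electronic energy between the minima at the two ends of the path at B3LYP-D3(BJ)/ma-def2-SVP (with p functions on hydrogen) in a conductor-like polarizable continuum model of dimethyl sulfoxide.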